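`C1CO[B:9]([CH3:6])O1.O=[N+]([O-])c1cccc([C:5](=[O:8])[OH:4])c1`

The bonds to be made are B9-O8 and C6-H4, and the bonds to be broken are B9-C6 and H4-O4, in the reaction `C1CO[B:9]([CH3:6])O1.O=[N+]([O-])c1cccc([C:5](=[O:8])[OH:4])c1>>[CH4:6].O=[N+]([O-])c1cccc([C:5]([O:8][B:9]2OCCO2)=[O:4])c1`. As drawn, from left to right, this step is a protonolysis of a carbon-boron bond by a carboxylic acid through a six-membered ring.

On the left, B9 carries the methyl carbon C6 and the two oxygens of a five-membered ring. The carboxyl carbon C5 carries O8 as a double-bonded oxygen and O4 as a hydroxyl oxygen with H4 on it, and C5 stands on a benzene ring that bears a nitro group in the meta position. On the right, C6 is bonded to the former H4 in methane, and B9, still in its five-membered ring, is bonded to O8. H4 has to travel from O4 to C6, and B9 has to exchange C6 for O8. In the drawing, the carboxyl group changes as well: C5-O8 drops to a single bond and O4-C5 rises to a double bond. Six atoms make up the ring of the transition state: B9, C6, H4, O4, C5 and O8.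

The drawing leaves open how high the path goes, where its transition state lies, and how the four bonds stand against one another on the way. Unless the sentence names something else, read every energy as electronic energy at B3LYP-D3(BJ)/def2-SVP in the gas phase and every barrier as measured from the complex of the two partners. By bond order is meant the Wiberg bond order in the IAO basis, by charge the IAO charge.

The pair to watch here is B9 and O8: at 51% of the stretch of the path in which the bonds change, the electronic energy at B3LYP-D3(BJ)/def2-SVP in the gas phase is 27.5 kcal/mol above the complex of the two partners, with B9-O8 at 1.63 Å (bond order 0.57), C6-H4 at 1.74 Å (0.09), B9-C6 at 1.68 Å (0.86), H4-O4 at 1.00 Å (0.70).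

How high is the saddle point between the two ends of the path? The transition state carries a 37.0 kcal/mol barrier above the complex of the two partners, in electronic energy at B3LYP-D3(BJ)/def2-SVP in the gas phase; beside it stands a 36.8 kcal/mol barrier above the complex of the two partners, in electronic energy at ωB97M-V/def2-TZVP//B3LYP-D3(BJ)/def2-SVP in the gas phase.

Where does the transition state lie on the way from one end to the other? Early or late is judged here by the bond orders: on average the four forming and breaking bonds have come 49% of their way at the transition state (early under 40%, late over 60%), which makes it central; the place on the way, in per cent of the stretch, is a second measure. By the second measure, 63% of the stretch of the path in which the bonds change lies before the transition state.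

How do the bonds stand against one another at that point? At the transition state, B9-O8 is further along than H4-O4, and B9-O8 is further along than B9-C6 at the transition state. Around C6, at the transition state, B9-C6 and C6-H4 are about equally far along.

Do H4-O4 and C6-H4 change together or one after the other? Along the path H4-O4 and C6-H4 change together. H4-O4 is half changed at 64% of the stretch of the path in which the bonds change, and C6-H4 is half changed at 66% of that stretch. For the two bonds at B9, B9-O8 is half changed at 41% of that stretch, and B9-C6 is half changed at 66% of that stretch. Along the path the bonds change in one stage.

Now the bonds to look at are B9-C6 and H4-O4: at 74% of the stretch of the path in which the bonds change, the electronic energy at B3LYP-D3(BJ)/def2-SVP in the gas phase is 28.2 kcal/mol above the complex of the two partners, with B9-O8 at 1.47 Å (bond order 0.83), C6-H4 at 1.12 Å (0.68), B9-C6 at 1.98 Å (0.30), H4-O4 at 1.62 Å (0.10). The point at 74% of that stretch is not the path's end: its energy stands 38.6 kcal/mol above the minimum at the product end of the path. The step has a reaction energy of -10.4 kcal/mol between the minima at the two ends of the path, in electronic energy at B3LYP-D3(BJ)/def2-SVP in the gas phase.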